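In `[N-:3]=[N+:7]=[O:2].C/[CH:8]=[CH:1]/CC#N>>C[C@H:8]1[N:3]=[N:7][O:2][C@@H:1]1CC#N` two bonds have to be made, O2-C1 and N3-C8, and O2-N7 and C1-C8 each drop to a single bond. As drawn, from left to right, this step is a 1,3-dipolar cycloaddition of nitrous oxide to an alkene. Nitrous oxide is drawn as the chain N3, N7, O2, with a formal negative charge on the terminal N3, a formal positive charge on the central N7, and double bonds N3-N7 and O2-N7. The alkene carries a methyl group on C8 and a cyanomethyl group on C1, trans across the C1-C8 double bond, with one hydrogen on each of these two carbons. New in the product is a five-membered ring of C1, C8, N3, N7 and O2, free of formal charges, in which C1 bears oxygen and C8 bears nitrogen, each carbon a stereocentre. Barriers from the separated molecules, in electronic energy, in the gas phase, on geometries optimised at B3LYP-D3(BJ)/def2-SVP. This step's barrier is 33.2 kcal/mol at M06-2X/def2-TZVP and 30.2 kcal/mol at ωB97M-V/def2-TZVP: it moves by -3.0 kcal/mol. For that change the class's median is -2.9 kcal/mol over 284 steps computed alike; eight of ten lie between -3.3 kcal/mol and -2.6 kcal/mol; this step lies inside that span. The ωB97M-V/def2-TZVP barrier of a next step computed alike is estimated from its M06-2X/def2-TZVP barrier by adding the class's median, and 0.4 kcal/mol is the allowance: no fewer than eight of ten counted steps lay within the allowance. By themselves this step's two barriers differ by 3.0 kcal/mol; after the median is added the sum, 30.3 kcal/mol, stands 0.1 kcal/mol away, within the allowance. This step is one of the 284 steps counted.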